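`c1[c:3]([NH:4][C:2]([c:6]2[c:5](C)c3cccc(-c4cccnc4)c3s2)=[O:1])nc2ccccc2c1`

A benzothiophene forms the core, a thiophene ring fused to a benzene ring. A pyridine ring hangs from the benzene half by a single bond. The thiophene half bears a methyl group on C5 and, on C6, the carbonyl carbon C2, which reaches C3 of a quinoline through N4. Besides C2 and C3, N4 carries H4. `c1[c:3]([NH:4][C:2]([c:6]2[c:5](C)c3cccc(-c4cccnc4)c3s2)=[O:1])nc2ccccc2c1`

No bond forms or breaks: this is a rotation around the carbon-nitrogen bond of an N-aryl amide. The axis is C2-N4: O1 and C6 stand on its carbonyl end, C3 and H4 on its nitrogen end. C6 sits between C5 with its methyl group and the sulfur atom of the thiophene ring, while the quinoline rides on N4 and swings with the turn. A neural network potential named OrbMol v2 supplied both energies and geometries.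

The drawing leaves several questions open. Which atom holds the side of O1 at each end of the motion? How far does N4 fold at the saddle point? How does the axis respond, and what happens at the carbonyl? Does the neighbouring bond C6-C2 stay still? What does the passage cost?

The shape at each point gives the answers. The side of O1 is held by C3 before the turn and by H4 after the turn. The dihedral angle O1-C2-N4-C3 passes from about 0° before the turn to -63° at the transition state and to about -165° after the turn. Before the turn the torsion O1-C2-N4-H4 is about 170°, at the transition state 68°, after the turn about 15°. At the saddle point C3 and H4 straddle the carbonyl plane and lean toward O1. The angle sum at N4 moves from 360° through about 340° in the transition structure to 360°. Just one of the two ways over the top was calculated. C2-N4 is 1.37 Å before the turn, 1.45 Å at the saddle point and 1.38 Å after the turn. C2-O1 runs from 1.22 Å before the turn to 1.20 Å at the saddle and to 1.21 Å after the turn. C2-C6 goes from 1.49 Å before the turn to 1.47 Å at the saddle and to 1.49 Å after the turn. The group joined through C6-C2 turns as well: the twist about C6-C2 (zero when flat) is about 30° before the turn, about 5° in the transition structure and about 45° after the turn.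

Counting starts at the first minimum, with gas-phase electronic energy. Along this path the molecule needs a climb of 12.8 kcal/mol to the saddle point. The path was followed from a single starting conformer. Counted from the start, the final form is 4.3 kcal/mol higher, which leaves 8.5 kcal/mol for the reverse step. OrbMol v2 mimics ωB97M-V/def2-TZVPD.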